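An acetyl group sits on each side of this step, as drawn in `CC(=O)/[CH:3]=[N+:1](/C)[O-:7].CC(=O)[C:4](C)=[CH2:5]>>CC(=O)[C@H:3]1[N:1](C)[O:7][C@:4](C)(C(C)=O)[CH2:5]1`. On the left-hand molecule, C3 bears an acetyl group and one hydrogen, and its neighbour N1 bears a methyl group and O7. On the alkene, C4 bears an acetyl group and a methyl group, while C5 is a terminal methylene end. C3-C5 and O7-C4 are the new bonds, and a ring of five atoms closes. C3-N1 drops to a single bond, and C5-C4 drops to a single bond.

As drawn, from left to right, this step is a 1,3-dipolar cycloaddition of a nitrone to an alkene.

What should these structures cost and release? The forecaster reasoned that the acetyl group on C3 would make the dipole comparatively electron-poor. It reasoned that the acetyl group on C4 would make the alkene electron-poor too. Two such partners should pair less well than an electron-rich dipole with an electron-poor alkene. The forecaster expected further cost from building a quaternary carbon at C4. For the reaction energy the forecaster reasoned that two pi bonds becoming two sigma bonds would be strongly downhill. It expected a partial offset from both acetyl groups losing conjugation with their former double bonds.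

How high is the climb? Unless the sentence names something else, read every energy as electronic energy at ωB97M-V/def2-TZVP on geometries from B3LYP-D3(BJ)/def2-SVP in the gas phase and every barrier as measured from the separated molecules. In the calculation this step has a barrier that comes to 8.3 kcal/mol in electronic energy above the separated molecules at ωB97M-V/def2-TZVP//B3LYP-D3(BJ)/def2-SVP in the gas phase. The blind forecast of 14.0 kcal/mol for the barrier in electronic energy above the separated molecules at ωB97M-V/def2-TZVP//B3LYP-D3(BJ)/def2-SVP in the gas phase came out 5.7 kcal/mol too high.

Does that value depend on the kind of energy? Zero-point energy is the vibrational energy that a molecule keeps even in its lowest vibrational state. With this term the step has a barrier that comes to 9.2 kcal/mol in electronic energy with zero-point energy above the separated molecules at ωB97M-V/def2-TZVP//B3LYP-D3(BJ)/def2-SVP in the gas phase. Enthalpy brings a barrier that comes to 8.9 kcal/mol in enthalpy above the separated molecules at ωB97M-V/def2-TZVP//B3LYP-D3(BJ)/def2-SVP in the gas phase. Free energy, the next kind, shows a barrier that comes to 22.1 kcal/mol in free energy (harmonic, 1 atm) above the separated molecules at ωB97M-V/def2-TZVP//B3LYP-D3(BJ)/def2-SVP in the gas phase. The treatment of low modes enters with a barrier that comes to 22.9 kcal/mol in free energy (low modes after Grimme, 1 atm) above the separated molecules at ωB97M-V/def2-TZVP//B3LYP-D3(BJ)/def2-SVP in the gas phase. The standard state is the last choice here, with a barrier that comes to 20.2 kcal/mol in free energy (harmonic, 1 M) above the separated molecules at ωB97M-V/def2-TZVP//B3LYP-D3(BJ)/def2-SVP in the gas phase and a barrier that comes to 21.0 kcal/mol in free energy (low modes after Grimme, 1 M) above the separated molecules at ωB97M-V/def2-TZVP//B3LYP-D3(BJ)/def2-SVP in the gas phase.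

From where is the climb counted? Every value so far starts at the separated molecules. The partners also form a complex, the minimum at the reactant end of the path. That second starting point gives a barrier that comes to 16.5 kcal/mol in electronic energy above the complex of the two partners at ωB97M-V/def2-TZVP//B3LYP-D3(BJ)/def2-SVP in the gas phase. Its free-energy counterpart is a barrier that comes to 17.7 kcal/mol in free energy (harmonic, 1 atm) above the complex of the two partners at ωB97M-V/def2-TZVP//B3LYP-D3(BJ)/def2-SVP in the gas phase. Counted from the complex of the two partners the barrier in electronic energy at B3LYP-D3(BJ)/def2-SVP in the gas phase is 10.8 kcal/mol higher than counted from the separated molecules. The depth of the complex is no sharp number here: in a double-zeta basis close partners borrow each other's basis functions, and that lowers both the complex and the transition state by a few kcal/mol against the separated molecules.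

Where does the step lead? The step has a -34.2 kcal/mol reaction energy in electronic energy between the separate, relaxed molecules of the two sides at ωB97M-V/def2-TZVP//B3LYP-D3(BJ)/def2-SVP in the gas phase. The blind forecast of -27.0 kcal/mol for the reaction energy in electronic energy between the separate, relaxed molecules of the two sides at ωB97M-V/def2-TZVP//B3LYP-D3(BJ)/def2-SVP in the gas phase came out 7.2 kcal/mol too high. The path shows a -26.0 kcal/mol reaction energy in electronic energy between the minima at the two ends of the path at ωB97M-V/def2-TZVP//B3LYP-D3(BJ)/def2-SVP in the gas phase. Its ends also show a -17.2 kcal/mol reaction energy in electronic energy between the minima at the two ends of the path at B3LYP-D3(BJ)/def2-SVP in the gas phase.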